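`O=[C:2]=[CH:7]Br.C1CC1[CH:3]=[O:6]`

Bromine and hydrogen sit on C7 of `O=[C:2]=[CH:7]Br`, next to the ketene carbon C2, while a cyclopropyl group and hydrogen sit on the carbonyl carbon C3 of `C1CC1[CH:3]=[O:6]`, next to the carbonyl oxygen O6. The whole reaction as drawn is `O=[C:2]=[CH:7]Br.C1CC1[CH:3]=[O:6]>>O=[C:2]1[C@@H:7](Br)[C@H:3](C2CC2)[O:6]1`. The step drawn here, read from left to right, is a [2+2] cycloaddition of a ketene with a carbonyl compound to a beta-lactone. In the ketene, C2 is bonded to two atoms, the terminal oxygen and C7, each by a double bond. The aldehyde contains one ring, the cyclopropyl group, a three-membered carbon ring attached through one of its carbons to the carbonyl carbon. The bonds of that group are drawn alike on both sides of the arrow, and so is the bond to bromine. Two bonds form. C7-C3 joins the bromine-bearing carbon of the ketene to the carbonyl carbon of the aldehyde, and C2-O6 joins the ketene carbon that bears the terminal oxygen to the carbonyl oxygen. C7-C2 drops to a single bond, and C3-O6 drops to a single bond. The terminal oxygen on C2 keeps its double bond as drawn. What is new in the product is a four-membered ring of three carbon atoms and one oxygen atom. In that ring C2 bears the carbonyl oxygen, C7 bears bromine and hydrogen, C3 bears the cyclopropyl group and hydrogen, and O6 links C2 to C3. C7 and C3 are stereocentres in the drawn product, each with a defined configuration. B3LYP-D3(BJ)/def2-SVP, gas phase, for energies, geometries and harmonic frequencies alike; in this class two molecules meet at the saddle point, and both barriers count from the separated molecules. The energy that vibrations keep at absolute zero, the zero-point energy, differs between starting point and saddle point: that difference is added. The barrier goes from 13.1 kcal/mol in electronic energy to 14.7 kcal/mol with zero-point energy: by +1.6 kcal/mol. 380 reactions counted for the class: a median correction of +1.6 kcal/mol, four in five between +1.2 kcal/mol and +1.9 kcal/mol. What to try on a further reaction of the class: add 1.6 kcal/mol, allow a margin of 0.4 kcal/mol; at least four cases in five stayed inside that. Here: 13.1 kcal/mol plus 1.6 kcal/mol makes 14.7 kcal/mol, against 14.7 kcal/mol computed: 0.0 kcal/mol apart, inside the margin.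

How often such an estimate holds was counted on some computed cases of the class; for further cases it may hold less often.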